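What barrier do two kinds of calculation give for `C/[C:1](=[CH:2]\N)[C:7](C)(C)[OH:3]>>C[C:1]([CH:2](N)[OH:3])=[C:7](C)C`, where does this step stand among its like, and what do I allow for on a next step of the same kind?

C2-O3 has to be made and C7-O3 has to be broken. A class here gathers steps in which the same bonds change; in this step a carbon-oxygen bond forms, a carbon-oxygen bond breaks, a carbon-carbon single bond becomes a double bond and a carbon-carbon double bond becomes a single bond; its fellow members are steps that start from one molecule, from two public data sets, recomputed here. For the class it counts which bonds change and which of them share an atom, nothing else in the molecule; no member has more than 10 non-hydrogen atoms.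

Now to your molecule. The reactant is one open-chain molecule that is both an enamine and a tertiary alcohol. Its double bond joins C1 and C2. C2 bears the amino group and one hydrogen. C1 bears a methyl group and is joined to C7. C7 bears two methyl groups and the hydroxyl group, whose oxygen is O3. In the step, O3 changes its carbon partner from C7 to C2, across C1. C1-C2 drops to a single bond, and C7-C1 rises to a double bond. At the saddle point, the reacting atoms C1, C2, C7 and O3 form a ring of four atoms. In the product, C2 bears the amino group, the hydroxyl group and one hydrogen, and C7 bears two methyl groups and no oxygen.

Geometries from B3LYP-D3(BJ)/def2-SVP; on them electronic energies in the gas phase, barriers from the minimum at the reactant end of the path. At M06-2X/def2-TZVP this step's barrier is 60.2 kcal/mol, at ωB97M-V/def2-TZVP 56.2 kcal/mol: a move by -4.0 kcal/mol. In its class, 302 steps computed alike, the same change comes to -3.6 kcal/mol in the median and to between -4.7 kcal/mol and -2.9 kcal/mol in eight of ten: this step lies inside that span. For a next step computed alike expect the barrier at ωB97M-V/def2-TZVP within 1.1 kcal/mol of its barrier at M06-2X/def2-TZVP plus the class's median: eight of ten or more of the counted steps lay inside. Left as it stands, this step's 60.2 kcal/mol at M06-2X/def2-TZVP lies 4.0 kcal/mol from its barrier at ωB97M-V/def2-TZVP; the sum with the median, 56.6 kcal/mol, is 0.4 kcal/mol off, within the allowance. This step is one of the 302 steps counted.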